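I start with the bonds in `C/[CH:5]=[CH:4]\[CH:7]=[CH2:6].COC(=O)C[CH:1]=[O:2]>>COC(=O)C[C@H:1]1[C@@H:5](C)[CH:4]=[CH:7][CH2:6][O:2]1`: C5-C1 has to form, and C6-O2 has to form. C1-O2 drops to a single bond. C5-C4 drops to a single bond, C7-C6 drops to a single bond, and C4-C7 rises to a double bond. I walk the new ring: C1, C5, C4, C7, C6, O2, six atoms, with the methyl group on C5 and the ester arm on C1. As drawn, from left to right, this step is a hetero-Diels-Alder reaction of a diene with a heterodienophile. At the transition state the reacting atoms form a ring of six atoms, and the shape is exo.

Now my questions. How high is the saddle point? What happens to that figure when I change the kind of energy? Where does the step end?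

I pin down my terms: the level is ωB97M-V/def2-TZVP//B3LYP-D3(BJ)/def2-SVP in the gas phase, the energies are given in electronic energy and a barrier is counted from the separated molecules, unless something else is named. The calculation gives a 29.9 kcal/mol barrier at ωB97M-V/def2-TZVP//B3LYP-D3(BJ)/def2-SVP in the gas phase, in electronic energy, above the separated molecules. I write that down as my baseline. It is the same saddle point throughout, with different bookkeeping. I go through the kinds one at a time: zero-point energy, enthalpy, free energy, low modes, standard state.

Next comes a 32.8 kcal/mol barrier at ωB97M-V/def2-TZVP//B3LYP-D3(BJ)/def2-SVP in the gas phase, in electronic energy with zero-point energy, above the separated molecules. Then I note a 31.5 kcal/mol barrier at ωB97M-V/def2-TZVP//B3LYP-D3(BJ)/def2-SVP in the gas phase, in enthalpy, above the separated molecules.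

The next figure is the one that enters the rate constant in transition state theory: the cost of reaching the top of the pass at a fixed temperature and pressure, with heat and disorder included. For this kind I take a 47.1 kcal/mol barrier at ωB97M-V/def2-TZVP//B3LYP-D3(BJ)/def2-SVP in the gas phase, in free energy (harmonic, 1 atm), above the separated molecules. Going from electronic energy to free energy (harmonic, 1 atm) at B3LYP-D3(BJ)/def2-SVP in the gas phase raises the barrier, counted from the separated molecules, by 17.2 kcal/mol.

Now I switch the low modes and get a 47.4 kcal/mol barrier at ωB97M-V/def2-TZVP//B3LYP-D3(BJ)/def2-SVP in the gas phase, in free energy (low modes after Grimme, 1 atm), above the separated molecules. The change of standard state brings a 45.2 kcal/mol barrier at ωB97M-V/def2-TZVP//B3LYP-D3(BJ)/def2-SVP in the gas phase, in free energy (harmonic, 1 M), above the separated molecules. With both treatments in place, I land on a 45.5 kcal/mol barrier at ωB97M-V/def2-TZVP//B3LYP-D3(BJ)/def2-SVP in the gas phase, in free energy (low modes after Grimme, 1 M), above the separated molecules.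

One question remains: the end of the path. The step has a reaction energy of -21.5 kcal/mol at B3LYP-D3(BJ)/def2-SVP in the gas phase, in electronic energy, between the minima at the two ends of the path. It also has a reaction energy of -24.8 kcal/mol at ωB97M-V/def2-TZVP//B3LYP-D3(BJ)/def2-SVP in the gas phase, in electronic energy, between the minima at the two ends of the path.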